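Here is the step on the board today, so read it with me: `c1cccc(COC(=O)NC(c2nc3c([c:7]([O-:9])n2)oc([nH]3)=O)(C)C)c1.[CH3:8][Br:3]>>c1cccc(COC(=O)NC(C)(c2nc3c([c:7](n2)[O:9][CH3:8])oc([nH]3)=O)C)c1.[Br-:3]`.

The forecaster pictured a single backside attack at the methyl carbon C8, with the methyl group held nearly planar between O9 and Br3. What kind of nucleophile did it see in O9? The forecaster reasoned that the negative charge would be spread over the ring nitrogens and O9. It argued that the fused ring with its carbonyl would withdraw further density. The forecaster concluded that O9 would be a weak, stabilised nucleophile, weaker than a simple phenoxide.

And the barrier? The forecaster expected this stabilised oxygen to face a taller barrier than strongly basic anions would with a methyl halide. It reasoned that the side chain with the carbamate would stand too remote from O9 to add any cost. The forecaster assumed that the free-energy correction at a tight transition state would be small.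

What about the lengths? Bromide should be a good leaving group, but the forecaster expected the stabilised oxygen to make the step only moderately exothermic. The forecaster inferred that the transition state would be roughly central. It expected C8-Br3 to be stretched there and O9-C8 to stay beyond its final length.

Now leave the forecast and look at the drawing itself. O9 carries the formal negative charge and is bonded to C7, and C8 is the methyl carbon bonded to Br3. The O9-C8 bond forms and the C8-Br3 bond breaks. In the product O9 bears the methyl group and bromide stands alone.

As drawn, the step is a substitution of halide by an aryloxide.

The source of the energies and geometries is OrbMol v2 (a neural network potential).

The scale is gas-phase free energy (298 K and 1 atm, low modes after Grimme), from the complex of both partners, unless noted.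

How high is this step? For this step the calculation arrives at an 18.7 kcal/mol barrier. The blind guess of 15.0 kcal/mol for the barrier ended up 3.7 kcal/mol too low. The path was traced from one starting conformer.

Next, the structure of the saddle point. GFN2-xTB gave the Wiberg bond orders and the charges.

Where has the charge gone? The substrate has given up charge at the saddle point, and the bromomethane has taken up charge at the saddle point.

How straight is the line through the methyl carbon? The optimised structure has O9-C8-Br3 at 178° in the transition structure.

Then the bonds themselves. Here you find an O9-C8 bond order of 0.31 in the transition structure beside a C8-Br3 bond order of 0.59. On the ring side of the oxygen, the same structure has a C7-O9 bond order of 1.43.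

Now for the distances, and take the breaking bond first. On the reactant side you have C8-Br3 of length 1.96 Å at the start of the path, and the saddle point shows C8-Br3 measuring 2.40 Å at the transition state. The guess of 2.36 Å for C8-Br3 lay 0.04 Å too short.

Now the forming bond. In the product you have O9-C8 of length 1.45 Å at the path's end, and the computation gives O9-C8 of length 2.02 Å in the transition structure. The forecast of 2.00 Å for O9-C8 proved 0.02 Å too short. The potential stands in for ωB97M-V in def2-TZVPD.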